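Let me put the step in front of me: `c1cc(C[C:8](Cc2ccoc2)=[O+:2][O-:5])co1.[OH2:6]>>c1cc(C[C:8](Cc2ccoc2)([O:2][OH:5])[OH:6])co1`.

The forecaster thought of C8 as an electrophilic carbon. It reasoned that the negatively charged O5 would be the basic end of the unit.

The step drawn here, read from left to right, is a gas-phase addition of the O-H bond of a single water or alcohol molecule across a carbonyl oxide.

Partner A is `[O-:5][O+:2]=[C:8](Cc1ccoc1)Cc1ccoc1`, which bears O2, O5 and C8, and partner B is `[OH2:6]`, which bears H6 and O6.

Now I read the drawing myself. C8 carries O2 and two methylene groups. Each methylene group leads to a furan ring. O2 is joined to O5. The formal positive charge sits on O2 and the formal negative charge on O5. In partner B, O6 holds H6. I list the drawn changes. C8-O6 forms. O5-H6 forms. O6-H6 breaks. C8-O2 drops to a single bond. C8 ends up with four single bonds. I commit to that list and go on.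

The forecaster pictured O6 as the nucleophile aimed at C8. It pictured H6 passing to O5 in the same motion. The forecaster judged that the methylene spacers would keep the furan rings out of conjugation with C8. It expected a mild inductive donation that would make C8 slightly less eager for attack. The forecaster thought the two groups on C8 would make the approach of water harder, and it thought they would also obstruct the path of H6 to O5. The forecaster reasoned that a single water would have to close a costly cyclic arrangement. It argued that no second water would be there to relay the proton. The forecaster concluded that all of this would raise the barrier. The forecaster expected the proton transfer to run ahead of the carbon-oxygen bond. It expected C8-O6 to stay long at the saddle point. It concluded that the transition state would be central.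

Now I turn to the calculation. I take the saddle point itself. The calculation locates it with a single imaginary frequency of 515i cm-1. Along the path the bonds change in one stage. I look at the motion in that mode. C8-O6 makes up 14% of the stretching of the three forming and breaking bonds in the imaginary mode, O5-H6 makes up 63% of the stretching of the three forming and breaking bonds in the imaginary mode and O6-H6 makes up 22% of the stretching of the three forming and breaking bonds in the imaginary mode.

I go through the bonds one at a time. The new carbon-oxygen link comes up for inspection. The optimised structure has C8-O6 measuring 1.99 Å at the transition state. The forecast of 1.95 Å for C8-O6 was 0.04 Å too short, which counts as a hit.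

Now the oxygen that takes the proton. The saddle point has O5-H6 measuring 1.43 Å. The forecast of 1.28 Å for O5-H6 was 0.15 Å too short.

The water bond goes next, with O6-H6 measuring 1.10 Å beside O6-H6 measuring 0.98 Å at the reactant end of the path.

I want a yardstick for these changes: by bond order is meant the Wiberg bond order in the IAO basis, by charge the IAO charge, at B3LYP-D3(BJ)/def2-SVP. The saddle point has a bond order of 0.35 for C8-O6 at the transition state, a bond order of 0.30 for O5-H6 and a bond order of 0.59 for O6-H6. The old double bond shows a bond order of 1.33 for C8-O2. I put each bond on its own scale. C8-O6 has covered 36% of the way to its product bond order. O5-H6 has covered 27% of the way to its product bond order, and O6-H6 has covered 26% of the way to its product bond order. By this measure C8-O6 leads, so the forecast that the proton transfer would run ahead does not hold. O5-H6 and O6-H6 are about equally far along at the transition state, and along the path O5-H6 and O6-H6 change together. On average the three forming and breaking bonds stand at 29% of their change in bond order at the transition state. The blind forecast that the transition state would be central does not hold: the saddle point is early.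

Now the cost. The level is ωB97M-V/def2-TZVP//B3LYP-D3(BJ)/def2-SVP in the gas phase and the energies are given in electronic energy, unless something else is named; a barrier is counted from the complex of the two partners. Bending the partners is one part of the story: the electronic distortion energy of partner A at B3LYP-D3(BJ)/def2-SVP in the gas phase, 17.7 kcal/mol, is larger than that of partner B, 7.6 kcal/mol. The reply to that bending is an electronic interaction energy of -31.9 kcal/mol between the two distorted partners at the transition state at B3LYP-D3(BJ)/def2-SVP in the gas phase. I check the flow of charge. Partner A has taken up 0.05 e of charge at the transition state, and partner B has given up 0.05 e of charge at the transition state. The orbitals stand beside that: the gap from the HOMO of partner A to the LUMO of partner B at B3LYP-D3(BJ)/def2-SVP, 7.4 eV, is larger than the gap from the HOMO of partner B to the LUMO of partner A at B3LYP-D3(BJ)/def2-SVP, 6.0 eV. The step as a whole carries a -31.8 kcal/mol reaction energy in electronic energy between the minima at the two ends of the path at ωB97M-V/def2-TZVP//B3LYP-D3(BJ)/def2-SVP in the gas phase.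

Last comes the height of the climb. On the geometries optimised at B3LYP-D3(BJ)/def2-SVP, the saddle point's and those of the minima on both sides, the barrier in electronic energy above the complex of the two partners in the gas phase comes to 7.5 kcal/mol at B3LYP-D3(BJ)/def2-SVP, 10.8 kcal/mol at M06-2X/6-311+G(d,p), 7.4 kcal/mol at M06-2X/6-31G(d), 12.2 kcal/mol at ωB97X-D/def2-TZVP and 9.3 kcal/mol at ωB97M-V/def2-TZVP. The blind forecast of 16.0 kcal/mol for the barrier in electronic energy above the complex of the two partners at ωB97M-V/def2-TZVP//B3LYP-D3(BJ)/def2-SVP in the gas phase was 6.7 kcal/mol too high.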